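How high is the barrier of `COc1ccccc1[C:2]1=[CH:3][CH:7]=[CH:1][C@@:6]1(C)[CH:5]=O>>COc1ccccc1[C@:2]1([CH:5]=O)[CH:3]=[CH:7][CH:1]=[C:6]1C`, and how much does that number depend on the level of theory?

Let us begin with the bonds. C5-C2 forms and C5-C6 breaks: those are the two bonds to make and break. Now read the ring atom by atom: C2, C3, C7, C1, C6 and back to C2, which makes a ring of five carbons. C6 and C2 are neighbours, and the aldehyde carbon C5 passes from one to the other. In the reactant, C6 carries C5 and the methyl group, C2 carries the methoxyphenyl group, and C2-C3 and C7-C1 are drawn double. Across the step, C2-C3 drops to a single bond and C7-C1 drops to a single bond, while C3-C7 rises to a double bond and C6-C1 rises to a double bond.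

The step drawn here, read from left to right, is a [1,5]-sigmatropic shift of an acyl group around a cyclopentadiene ring.

The saddle point of this step and the minima on both sides were optimised at B3LYP-D3(BJ)/def2-SVP, and each other level named below is a single point on those geometries. What does a change of level do to this barrier? And how high does the barrier stand at each level?

Unless something else is named, an energy here is an electronic energy at B3LYP-D3(BJ)/def2-SVP in the gas phase, and a barrier is counted from the reactant at its lowest located minimum. Take the dispersion term to begin with: at B3LYP-D3(BJ)/def2-SVP, in electronic energy, the D3(BJ) dispersion term moves the barrier, counted from the reactant at its lowest located minimum, by 0.8 kcal/mol, which counts as about the same. One basis set for another comes next: in electronic energy in the gas phase, the change from B3LYP-D3(BJ)/def2-SVP to B3LYP-D3(BJ)/6-31G(d)//B3LYP-D3(BJ)/def2-SVP moves the barrier, counted from the reactant at its lowest located minimum, by 0.2 kcal/mol, which counts as about the same. Then both parts of the level's name change: in electronic energy in the gas phase, the change from B3LYP-D3(BJ)/def2-SVP to M06-2X/6-311+G(d,p)//B3LYP-D3(BJ)/def2-SVP lowers the barrier, counted from the reactant at its lowest located minimum, by 1.2 kcal/mol.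

Now for the barriers themselves, level by level, in that same order. On the geometries optimised at B3LYP-D3(BJ)/def2-SVP, the saddle point's and those of the minima on both sides, the barrier in electronic energy above the reactant at its lowest located minimum in the gas phase comes to 17.7 kcal/mol at B3LYP-D3(BJ)/def2-SVP, 16.9 kcal/mol at B3LYP/def2-SVP, 17.8 kcal/mol at B3LYP-D3(BJ)/6-31G(d) and 16.5 kcal/mol at M06-2X/6-311+G(d,p).

What about the two ends of the step, the relaxed reactant and the relaxed product? The calculation puts the step at a 6.3 kcal/mol reaction energy in electronic energy between the separate, relaxed molecules of the two sides at B3LYP-D3(BJ)/def2-SVP in the gas phase. Beside it stands a 6.2 kcal/mol reaction energy in electronic energy between the separate, relaxed molecules of the two sides at B3LYP/def2-SVP//B3LYP-D3(BJ)/def2-SVP in the gas phase. Next comes a 6.3 kcal/mol reaction energy in electronic energy between the separate, relaxed molecules of the two sides at B3LYP-D3(BJ)/6-31G(d)//B3LYP-D3(BJ)/def2-SVP in the gas phase. The last of the four is a 5.6 kcal/mol reaction energy in electronic energy between the separate, relaxed molecules of the two sides at M06-2X/6-311+G(d,p)//B3LYP-D3(BJ)/def2-SVP in the gas phase.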